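`COc1ccc(C([C:3]([C@@H](c2ccccc2Cl)O)=[CH2:6])=O)cc1.F[C:4](F)F`

How close do C4 of the trifluoromethyl radical and C6 of the substrate stand at the transition state, and how high is the barrier? The reaction as drawn is `COc1ccc(C([C:3]([C@@H](c2ccccc2Cl)O)=[CH2:6])=O)cc1.F[C:4](F)F>>c1cccc(c1Cl)[C@H]([C:3](C(=O)c1ccc(OC)cc1)[CH2:6][C:4](F)(F)F)O`. What happens here is an attack of a carbon radical on the methylene carbon of an alkene that bears a carbonyl group.

One bond forms, C6-C4, and C6-C3 drops to a single bond; no bond breaks. C4 carries three fluorine atoms and the unpaired electron. C6 is the methylene carbon, with two hydrogens. C3 carries the carbonyl group, whose other neighbour is a para-methoxyphenyl ring, and a carbon bearing a hydroxyl group and an ortho-chlorophenyl ring. In the product the unpaired electron sits on C3, next to that carbonyl group.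

Two questions are open. How long is the forming bond at the transition state? How much has the double bond stretched there? The drawn double bond has C6-C3 measuring 1.32 Å at the path's reactant end. The forming bond comes out with a C6-C4 length of 2.46 Å in the transition state, and the alkene carbons have a C6-C3 length of 1.34 Å at the transition state. The two bonds then show C6-C4 of length 1.51 Å at the product end of the path and a C6-C3 distance of 1.49 Å at the product end.

What remains is the height of the barrier and the energy at which the step finishes. For the energies, numbers mean gas-phase electronic energy, measured from the two partners' complex. A neural network potential named OrbMol v2 supplied energies and structures. This addition has a barrier of 1.8 kcal/mol. It comes with a -42.6 kcal/mol reaction energy, between the path's two minima. The barrier is counted from one arrangement and conformer of the partners, and a lower one is not ruled out. The potential approximates ωB97M-V with def2-TZVPD.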